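The hydrogen member: `O=[S@@:2]1[CH2:6][CH:8]=[CH:3][CH2:9][O:4]1>>O=[S:2]=[O:4].[CH2:6]=[CH:8][CH:3]=[CH2:9]`

The methoxy member: `CO[C:8]1=[CH:3][CH2:9][O:4][S@:2](=O)[CH2:6]1>>CO[C:8]([CH:3]=[CH2:9])=[CH2:6].O=[S:2]=[O:4]`

As drawn, from left to right, either reaction is a retro-hetero-Diels-Alder loss of sulfur dioxide from a sultine to a diene.

The single change between the two structures: C8 carries a hydrogen in the hydrogen member and a methoxy group in the methoxy member. Each reactant is a six-membered ring running S2, C6, C8, C3, C9, O4, with a double bond between C8 and C3 and a second oxygen double-bonded to S2 outside the ring. In both reactions, C6-S2 breaks and C9-O4 breaks in the same step, and no new bond forms between atoms that were unbonded. C6-C8 rises to a double bond, C3-C9 rises to a double bond, O4-S2 rises to a double bond, and C8-C3 drops to a single bond. C8 is an end of neither breaking bond; it stands right next to C6, an end of C6-S2. The products are sulfur dioxide, holding S2 and O4, and an open four-carbon diene running C6, C8, C3, C9, with the hydrogen or the methoxy group still on C8.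

Both members' barriers are counted from the reactant at its lowest located minimum; at 1.0 kcal/mol or less a gap counts as too close to call; the barriers are told in electronic energy, all of them at B3LYP-D3(BJ)/def2-SVP; the geometries come from the gas phase for both media.

In the gas phase the barrier is 21.5 kcal/mol for the hydrogen member and 17.9 kcal/mol for the methoxy member; between the two lies a gap of 3.6 kcal/mol, the methoxy member being the lower.

In a conductor-like polarizable continuum model of acetonitrile the calculation gives 21.3 kcal/mol for the hydrogen member and 16.3 kcal/mol for the methoxy member: the methoxy member has the lower one, by 5.0 kcal/mol.

Going from the gas phase to the conductor-like model of acetonitrile, the barrier of the hydrogen member moves by -0.2 kcal/mol, that of the methoxy member by -1.6 kcal/mol; with its sign, as the methoxy member's barrier less the hydrogen member's, the gap reads -3.6 kcal/mol and then -5.0 kcal/mol: a move of 1.4 kcal/mol.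

For the 240 pairs counted in this class, which 221 reactions make up, by size, the median move is 0.5 kcal/mol for a barrier and 0.3 kcal/mol for a gap, and eight gaps of ten move by 0.7 kcal/mol or less; where the gap is called in the gas phase, in 117 pairs, the order holds in the conductor-like model of acetonitrile in 109, turns in none and is too close to call in 8; this pair is one of those counted.

If a further pair of this class is in question, the gap in the gas phase carries over to the conductor-like model of acetonitrile as it is, within 0.7 kcal/mol in eight cases of ten; a single barrier moves further, though by less than twice as much: 0.5 kcal/mol in the median against 0.3 kcal/mol; these numbers leave aside how near the continuum model comes to the truth.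

For this pair the gap's move is 1.4 kcal/mol: beyond the 0.7 kcal/mol of eight in ten; the order of the two holds, with the methoxy member the lower in the gas phase as in the conductor-like model of acetonitrile.

How often such an estimate holds was counted on some computed cases of the class; for further cases it may hold less often.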